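`C=CC(=O)OC[CH:8]=[CH2:3].FC(F)(F)[C:5](=[O:1])[O:2][OH:6]>>C=CC(=O)OC[C@H:8]1[CH2:3][O:6]1.FC(F)(F)[C:5]([OH:1])=[O:2]`

`C=CC(=O)OC[CH:8]=[CH2:3].C[C:5](=[O:1])[O:2][OH:6]>>C=CC(=O)OC[C@@H:8]1[CH2:3][O:6]1.C[C:5]([OH:1])=[O:2]`

The pair shown is made of two reactions of a single class: each time, from left to right as drawn, an epoxidation of an alkene by a peracid (the Prilezhaev reaction).

From one member to the other a single group is changed: the group on C5 is trifluoromethyl in the trifluoromethyl member and methyl in the methyl member. The left-hand side of each reaction consists of two molecules. One is allyl acrylate, whose allyl end carries the terminal double bond C3-C8. The other is the peracid, `FC(F)(F)[C:5](=[O:1])[O:2][OH:6]` in the trifluoromethyl member and `C[C:5](=[O:1])[O:2][OH:6]` in the methyl member; its chain runs from C5, which carries the double-bonded O1, through O2 and O6 to H6. The right-hand side consists of an epoxide and a carboxylic acid. The epoxide has a three-membered ring of two carbons and one oxygen. For both members, the bonds C3-O6, C8-O6 and H6-O1 form, while O6-H6 and O6-O2 break. C3-C8 drops to a single bond. In the acid, O2-C5 rises to a double bond and C5-O1 drops to a single bond. The changed group stands directly on C5, an atom whose bonds change. On the left-hand side, O2 lies between C5 and O6. On the right-hand side, the group stands on C5 of the carboxylic acid, the molecule with O1 and O2; the epoxide, with C3, C8 and O6, lacks it.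

Gas phase and electronic energy are common to the four reaction energies; at neither level is a structure relaxed again: reactants and products stand as optimised at B3LYP-D3(BJ)/def2-SVP; lower means more negative or less positive, and a lower member is named only where the two differ by more than 1.0 kcal/mol; for both members the reaction energy is taken between the separate, relaxed molecules of the two sides, right-hand side less left-hand side. At M06-2X/def2-TZVP the trifluoromethyl member shows a reaction energy of -56.7 kcal/mol, the methyl member one of -53.2 kcal/mol: a difference of 3.5 kcal/mol, and the trifluoromethyl member lies lower. At ωB97M-V/def2-TZVP, -53.0 kcal/mol is computed as the reaction energy of the trifluoromethyl member, -49.6 kcal/mol as that of the methyl member; the trifluoromethyl member's reaction energy is the lower of the two, by 3.4 kcal/mol. Run the methyl member's reaction forwards and the trifluoromethyl member's backwards, on paper: the energy of that exchange is the methyl member's reaction energy less the trifluoromethyl member's. From M06-2X/def2-TZVP to ωB97M-V/def2-TZVP, +3.7 kcal/mol is the shift of the trifluoromethyl member's reaction energy and +3.6 kcal/mol that of the methyl member's; with its sign, the difference is +3.5 kcal/mol before and +3.4 kcal/mol after the change, 0.1 kcal/mol apart. The count for this class covers 756 pairs built from 492 reactions: 0.2 kcal/mol is the median size of a difference's change, 3.1 kcal/mol that of a reaction energy's shift; in eight pairs out of ten the change is 0.4 kcal/mol or less; ranking is possible at M06-2X/def2-TZVP for 420 pairs: at ωB97M-V/def2-TZVP the ranking comes out the same in 391, opposite in none, too close to call in 29; the pairs counted for the class include this pair. If a further pair from the class is to be judged, the difference at M06-2X/def2-TZVP is kept as the estimate at ωB97M-V/def2-TZVP, with 0.4 kcal/mol either way covering eight cases out of ten; of the 420 ranked pairs the ranking survives in 391; a difference changes by 0.2 kcal/mol in the median, a reaction energy on its own shifts by 3.1 kcal/mol: at least twice as much; whether either level is right in itself, these counts do not say. Carried over unchanged, this pair's difference would be off by 0.1 kcal/mol, within the 0.4 kcal/mol allowed; the ranking is the same both times: the trifluoromethyl member lies lower at M06-2X/def2-TZVP and at ωB97M-V/def2-TZVP.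

How often such an estimate holds was counted on some computed cases of the class; for further cases it may hold less often.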